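`COC(=O)[C:6]1=[C:4](C)[CH2:9][S@@:8](=O)[O:7][CH2:5]1>>COC(=O)[C:6]([C:4](C)=[CH2:9])=[CH2:5].O=[S:8]=[O:7]`

`C[C:4]1=[C:6](c2cccc(F)c2)[CH2:5][O:7][S@@:8](=O)[CH2:9]1>>C[C:4]([C:6](c1cccc(F)c1)=[CH2:5])=[CH2:9].O=[S:8]=[O:7]`

The two reactions drawn here belong to one class: read from left to right, each is a retro-hetero-Diels-Alder loss of sulfur dioxide from a sultine to a diene.

The two structures differ in constitution at one atom, C6: the methoxycarbonyl member carries a methyl ester there, bonded through its carbonyl carbon, and the 3-fluorophenyl member carries a benzene ring, bonded through a ring carbon, with its fluorine meta to C6. Everything else in the two reactants is drawn alike, except that S8, the only stereocentre, is drawn with opposite configurations, which does not affect the barriers. Each reactant is a six-membered ring of C6, C4, C9, S8, O7 and C5. A double bond joins C6 and C4, and C4 bears a methyl group. C9 and C5 are methylene carbons: C9 links C4 to S8, and C5 links C6 to O7. S8 carries a further oxygen outside the ring.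

In both reactions two bonds break, C9-S8 and C5-O7. The drawing shows no new connection between atoms. C9-C4 rises to a double bond, C6-C5 rises to a double bond and O7-S8 rises to a double bond, while C4-C6 drops to a single bond. The varied group thus sits on an atom that neither gains nor loses a neighbour, directly bonded to C5, which is an atom that loses a bond. Each member gives sulfur dioxide, built from S8, O7 and the outer oxygen, and a diene in which C9 and C5 are the methylene ends, C4 bears the methyl group and C6 bears the varied group.

A barrier means, for both members, the height above the reactant at its lowest located minimum; gaps of 1.0 kcal/mol or less are left uncalled; one set of geometries, from B3LYP-D3(BJ)/def2-SVP, serves both kinds of energy, and the harmonic frequencies come from there too; the barriers are given at B3LYP-D3(BJ)/def2-SVP, in the gas phase, all of them; for the free energies every molecule counts as an ideal gas at 1 atm and 298.15 K.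

In electronic energy one finds a barrier of 17.4 kcal/mol for the methoxycarbonyl member and of 17.9 kcal/mol for the 3-fluorophenyl member, a gap of 0.5 kcal/mol: too close to call.

In free energy the calculation gives 15.6 kcal/mol for the methoxycarbonyl member and 16.9 kcal/mol for the 3-fluorophenyl member: the two lie 1.3 kcal/mol apart, and the methoxycarbonyl member has the lower barrier.

With the change of the kind of energy the methoxycarbonyl member's barrier moves by -1.8 kcal/mol and the 3-fluorophenyl member's by -1.0 kcal/mol: the gap (the 3-fluorophenyl member's barrier less the methoxycarbonyl member's) goes from +0.5 kcal/mol to +1.3 kcal/mol and so moves by 0.8 kcal/mol.

Across 306 counted pairs of 266 reactions in this class, the median size of a barrier's move is 1.9 kcal/mol, that of a gap's move 0.3 kcal/mol; 0.6 kcal/mol or less is the move of eight gaps in ten; taken over the 158 pairs whose gap is called in electronic energy: the same order in free energy in 148, the other order in none, too close to call in 10; the class's count takes in this pair too.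

If a further pair of this class is in question, carry the gap over from electronic energy to free energy unchanged and allow 0.6 kcal/mol, which covers eight cases of ten; the barriers themselves move at least twice as far: 1.9 kcal/mol in the median against 0.3 kcal/mol; how true the harmonic treatment is lies outside these numbers.

The gap of this pair moves by 0.8 kcal/mol, which lies beyond the 0.6 kcal/mol that covers eight cases of ten; too close to call in electronic energy, the pair's order is called in free energy: the methoxycarbonyl member has the lower barrier.

How often such an estimate holds was counted on some computed cases of the class; for further cases it may hold less often.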